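`C=C[N:8]=[N+:4]=[N-:6].COC(=O)O[CH:9]=[C:3](C)C`

What happens to the barrier of this azide cycloaddition when the group on C9 of the alkene is changed from methoxycarbonyloxy to cyclobutyl?

Start with the drawings. The methoxycarbonyloxy member is `C=C[N:8]=[N+:4]=[N-:6].COC(=O)O[CH:9]=[C:3](C)C>>C=C[N:8]1[N:4]=[N:6][C@H:9](OC(=O)OC)[C:3]1(C)C`, and the cyclobutyl member is `C=C[N:8]=[N+:4]=[N-:6].C[C:3](C)=[CH:9]C1CCC1>>C=C[N:8]1[N:4]=[N:6][C@@H:9](C2CCC2)[C:3]1(C)C`. In both, the vinyl group sits on N8 of the azide and two methyl groups sit on C3. C9 carries one hydrogen and the group that varies: a carbonate oxygen in one member, a carbon of a four-membered ring in the other. That group stands directly on a reacting atom. N6-C9 forms, N8-C3 forms, and a five-membered ring closes.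

The forecaster reasoned that any difference would have to come from the group on C9. The forecaster expected C9 of the cyclobutyl member to be the nucleophilic end of the alkene and N6 the electrophilic end of the azide, an electronically natural pairing. For the methoxycarbonyloxy member, the forecaster reasoned that the oxygen would push electron density onto C3, and that this donation would work against the bond forming at C9. The oxygen lone pairs should also repel the lone pair of the incoming N6, and the forecaster thought the inductive pull of the carbonate would blunt the reactivity of the alkene. The forecaster judged that this mismatch would outweigh the smaller size of the oxygen. The forecaster expected the cyclobutyl member to have the lower barrier, and it guessed a size for the gap.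

Now the energies: unless the sentence names something else, read every energy as electronic energy at ωB97M-V/def2-TZVP on geometries from B3LYP-D3(BJ)/def2-SVP in the gas phase and every barrier as measured from the separated molecules. The blind forecast that the cyclobutyl member would have the lower barrier holds: the barrier in electronic energy above the separated molecules at ωB97M-V/def2-TZVP//B3LYP-D3(BJ)/def2-SVP in the gas phase for the cyclobutyl member, 20.0 kcal/mol, is lower than that for the methoxycarbonyloxy member, 22.4 kcal/mol. On the size of the gap, the blind forecast of 2.0 kcal/mol for the gap by which the cyclobutyl member would lie below the other, both barriers taken in electronic energy above the separated molecules at ωB97M-V/def2-TZVP//B3LYP-D3(BJ)/def2-SVP in the gas phase, came out 0.4 kcal/mol too small, which counts as a hit. In the calculation, the barrier in electronic energy above the separated molecules at ωB97M-V/def2-TZVP//B3LYP-D3(BJ)/def2-SVP in the gas phase of the cyclobutyl member lies 2.4 kcal/mol below that of the methoxycarbonyloxy member.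

Next come the two transition states. The group that varies stands on C9, and C9 is the atom to look at. By bond order is meant the Wiberg bond order in the IAO basis, by charge the IAO charge, at B3LYP-D3(BJ)/def2-SVP. At that atom, the charge on C9 at the transition state of the cyclobutyl member, -0.14 e, is more negative than that at the transition state of the methoxycarbonyloxy member, 0.03 e. Along the path, the transition state is early in both members. Now the forming bonds and the other reacting atoms: the two members are about the same in the mean share of their change in bond order that the two forming bonds have made, the charge on N8, the charge on N6, the charge on C3 and the synchronicity, all at the transition state.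

The step ends in the ring, where the reaction energy in electronic energy between the separate, relaxed molecules of the two sides at ωB97M-V/def2-TZVP//B3LYP-D3(BJ)/def2-SVP in the gas phase for the cyclobutyl member, -32.6 kcal/mol, is lower than that for the methoxycarbonyloxy member, -31.2 kcal/mol. Last, for the level that supplied the geometries, the barrier in electronic energy above the separated molecules at B3LYP-D3(BJ)/def2-SVP in the gas phase for the cyclobutyl member, 13.0 kcal/mol, is lower than that for the methoxycarbonyloxy member, 15.7 kcal/mol.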